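Two bonds have to be made in `CC(=O)[CH:2]=[N+:8]=[N-:4].CO/[CH:1]=[CH:3]/C>>CO[C@H:1]1[N:4]=[N:8][C@H:2](C(C)=O)[C@@H:3]1C`: C2-C3 and N4-C1. C2-N8 drops to a single bond, and C3-C1 drops to a single bond. N8-N4 is drawn as a double bond on both sides of the arrow. No atom leaves and no hydrogen moves: every atom of the two reactants stands in the product.

The diazo ketone `CC(=O)[CH:2]=[N+:8]=[N-:4]` brings a chain of three atoms. C2 carries the acetyl group and one hydrogen, and it is double-bonded to N8, which is double-bonded in turn to the terminal N4. As drawn, N8 bears a formal positive charge and N4 a formal negative charge, and the two cancel, so this reactant is neutral overall. The new bonds go to the two ends of the chain, C2 and N4, while the central N8 takes no new bond.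

The enol ether `C/[CH:3]=[CH:1]/OC` brings a unit of two atoms. C1 carries the methoxy group and C3 the methyl group, each with one hydrogen, and C3-C1 is the one double bond of this reactant. Both of its carbons take up a new bond.

The pairing of ends is read from the labels: C2 joins the methyl-bearing C3, and N4 joins the methoxy-bearing C1. Thus one new bond joins carbon to carbon and the other joins nitrogen to carbon. In the product `CO[C@H:1]1[N:4]=[N:8][C@H:2](C(C)=O)[C@@H:3]1C` the path round the ring runs C1, N4, N8, C2, C3 and back to C1, a ring of five atoms as drawn. This product carries no formal charges. The three ring carbons are each drawn as stereocentres, and N4 and N8 are the two ring atoms joined by the double bond.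

At the saddle point the reacting atoms form a ring of five atoms, and the carbonyl of the acetyl group is s-trans to the reacting C2-N8 double bond.

Each number in a solvent rests on single points at the gas-phase geometries, in electronic energy at B3LYP-D3(BJ)/def2-SVP, and is set against the gas phase; the barrier is counted from the complex of the two partners; up to 0.5 kcal/mol counts as about the same. The calculation gives a barrier of 24.3 kcal/mol in the gas phase. For acetonitrile, the conductor-like model raises the barrier by 0.5 kcal/mol; SMD raises it by 0.2 kcal/mol: both count as about the same as in the gas phase. For toluene, the conductor-like model raises the barrier by 0.2 kcal/mol; SMD leaves it unchanged to the tenth of a kcal/mol: both count as about the same as in the gas phase. Acetonitrile and toluene leave the barrier about where the other does, 0.3 kcal/mol apart, both in the conductor-like model. The acetyl group on C2 and the methoxy group on C1 take no bond change of their own. By charge is meant the IAO charge. The labelled atoms are the double-bonded carbons C1 and C3 of the enol ether, the diazo carbon C2 and the nitrogens N8 and N4; at them C2-C3 and N4-C1 form, C2-N8 and C3-C1 drop to a single bond, and N8-N4 is drawn double on both sides. At the transition state the labelled atoms bear 0.26 e less charge, signs aside, than at the reactant end of the path. Take 100 steps computed alike whose labelled atoms bear over 0.10 e less charge, signs aside, at the transition state: acetonitrile in the conductor-like model lowers the barrier in 31 of them, leaves it about the same in 36 and raises it in 33; this step is among the 36 with about the same barrier; in SMD acetonitrile leaves this step's barrier about the same.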